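`COC(=O)[CH:3]=[N+:7]=[N-:5].CN(C)[C:2]#[N:6]`

The question is how high the barrier of this cycloaddition step stands at each level of theory on a common set of structures, and how far the numbers differ from level to level.

The ring of five atoms in which the bonds change at the saddle point runs through C3, N7, N5, N6 and C2, in the reaction `COC(=O)[CH:3]=[N+:7]=[N-:5].CN(C)[C:2]#[N:6]>>COC(=O)[C@H:3]1[N:7]=[N:5][N:6]=[C:2]1N(C)C`. The step drawn here, read from left to right, is a 1,3-dipolar cycloaddition of a diazo compound to a nitrile.

In `COC(=O)[CH:3]=[N+:7]=[N-:5]`, C3 carries the ester group and a hydrogen and is double-bonded to N7, which is double-bonded to the terminal N5. In `CN(C)[C:2]#[N:6]`, C2 carries the dimethylamino group and is triple-bonded to N6. Two bonds form, C3-C2 and N5-N6, so a ring closes. C3-N7 drops to a single bond, and C2-N6 becomes a double bond. The saddle point is s-trans: the non-reacting carbonyl group on C3 has its oxygen on the side of its bond to C3 away from the double bond C3-N7.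

The saddle point and the minima on both sides were optimised at B3LYP-D3(BJ)/def2-SVP in gas phase, and each other level is a single point on those structures. How high is the barrier at the level of the geometry? What do the single points give? How far does each stand from the first number?

For the first question, note the convention: energies are given in electronic energy at B3LYP-D3(BJ)/def2-SVP in the gas phase, unless something else is named, and a barrier is counted from the separated molecules. The calculation finds for this step a 20.7 kcal/mol barrier in electronic energy above the separated molecules at B3LYP-D3(BJ)/def2-SVP in the gas phase. The first single point yields a 24.5 kcal/mol barrier in electronic energy above the separated molecules at B3LYP-D3(BJ)/def2-TZVP//B3LYP-D3(BJ)/def2-SVP in the gas phase. The second single point, with another functional and another basis set, yields a 22.9 kcal/mol barrier in electronic energy above the separated molecules at M06-2X/6-31G(d)//B3LYP-D3(BJ)/def2-SVP in the gas phase.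

Now the reaction energies. The optimised structures themselves have a -16.6 kcal/mol reaction energy in electronic energy between the separate, relaxed molecules of the two sides at B3LYP-D3(BJ)/def2-SVP in the gas phase. For the first single point the step has a -10.8 kcal/mol reaction energy in electronic energy between the separate, relaxed molecules of the two sides at B3LYP-D3(BJ)/def2-TZVP//B3LYP-D3(BJ)/def2-SVP in the gas phase. For the second single point it has a -20.4 kcal/mol reaction energy in electronic energy between the separate, relaxed molecules of the two sides at M06-2X/6-31G(d)//B3LYP-D3(BJ)/def2-SVP in the gas phase.

What separates each barrier from the one at the level of the geometry? For the first single point, going from B3LYP-D3(BJ)/def2-SVP to B3LYP-D3(BJ)/def2-TZVP//B3LYP-D3(BJ)/def2-SVP, in electronic energy in the gas phase, raises the barrier, counted from the separated molecules, by 3.8 kcal/mol. For the second single point, going from B3LYP-D3(BJ)/def2-SVP to M06-2X/6-31G(d)//B3LYP-D3(BJ)/def2-SVP, in electronic energy in the gas phase, raises the barrier, counted from the separated molecules, by 2.2 kcal/mol. Outside that comparison, for steps of this kind the more reliable ωB97M-V/def2-TZVP puts the reaction energy about 8 kcal/mol lower than B3LYP-D3(BJ)/def2-TZVP does, which would make it about -19 kcal/mol for this step.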